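`O[c:3]1[c:7](O)[c:5](O)[nH][c:2]1O`

One bond has to be made: C2-C5 forms, across the ring, between the two carbons that flank the nitrogen. No bond is broken outright. The rest is a reshuffle of the ring carbons as drawn: C2-C3 drops to a single bond, C5-C7 drops to a single bond, and C3-C7 rises to a double bond. The starting material `O[c:3]1[c:7](O)[c:5](O)[nH][c:2]1O` is a five-membered ring with one nitrogen and a hydroxyl group on every carbon. The product `O[C:3]1=[C:7](O)[C:5]2(O)N[C:2]12O` is bicyclic: a three-membered ring of nitrogen, C2 and C5 shares the C2-C5 edge with a four-membered ring of carbons that keeps one double bond.

For a chemist who wants to know what such a ring contraction costs, two things are open. How high is the barrier? And how far does that number depend on the level chosen to evaluate it? The saddle point and the minima on both sides were optimised at B3LYP-D3(BJ)/def2-SVP, and every other level named below is a single point on those structures.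

A word on conventions comes before any energy: unless something else is named, an energy here is an electronic energy at B3LYP-D3(BJ)/def2-SVP in the gas phase, and a barrier is counted from the minimum at the reactant end of the path.

At the geometry's own level the ring closure has an 81.0 kcal/mol barrier in electronic energy above the minimum at the reactant end of the path at B3LYP-D3(BJ)/def2-SVP in the gas phase. Next in line is the same method with its correction term left out, where the step shows an 80.9 kcal/mol barrier in electronic energy above the minimum at the reactant end of the path at B3LYP/def2-SVP//B3LYP-D3(BJ)/def2-SVP in the gas phase. Then come the two levels with another basis set. One of them yields a 78.3 kcal/mol barrier in electronic energy above the minimum at the reactant end of the path at M06-2X/def2-TZVP//B3LYP-D3(BJ)/def2-SVP in the gas phase. The other has a 77.1 kcal/mol barrier in electronic energy above the minimum at the reactant end of the path at ωB97M-V/def2-TZVP//B3LYP-D3(BJ)/def2-SVP in the gas phase.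

What does the product cost relative to the starting ring? The calculation finds a 66.9 kcal/mol reaction energy in electronic energy between the minima at the two ends of the path at B3LYP-D3(BJ)/def2-SVP in the gas phase. The second level puts it at a 66.3 kcal/mol reaction energy in electronic energy between the minima at the two ends of the path at B3LYP/def2-SVP//B3LYP-D3(BJ)/def2-SVP in the gas phase. The third returns a 61.5 kcal/mol reaction energy in electronic energy between the minima at the two ends of the path at M06-2X/def2-TZVP//B3LYP-D3(BJ)/def2-SVP in the gas phase, and the fourth a 59.7 kcal/mol reaction energy in electronic energy between the minima at the two ends of the path at ωB97M-V/def2-TZVP//B3LYP-D3(BJ)/def2-SVP in the gas phase.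

Now the differences in the barrier, in the same order of levels. Set against B3LYP-D3(BJ)/def2-SVP, B3LYP/def2-SVP//B3LYP-D3(BJ)/def2-SVP moves the barrier, counted from the minimum at the reactant end of the path, by 0.1 kcal/mol, which counts as about the same, both in electronic energy in the gas phase. Set against B3LYP-D3(BJ)/def2-SVP, M06-2X/def2-TZVP//B3LYP-D3(BJ)/def2-SVP lowers the barrier, counted from the minimum at the reactant end of the path, by 2.7 kcal/mol, both in electronic energy in the gas phase. Set against B3LYP-D3(BJ)/def2-SVP, ωB97M-V/def2-TZVP//B3LYP-D3(BJ)/def2-SVP lowers the barrier, counted from the minimum at the reactant end of the path, by 3.9 kcal/mol, both in electronic energy in the gas phase.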